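We start with what stays put: the furan ring, its ether arm out to the fused lactone, and the cyclohexyl rings on phosphorus all come through untouched. Here is the step on the board: `[Au+:5]<-1(<-[P](C2CCCCC2)(C2CCCCC2)C2CCCCC2)<-[C:2](CN[C:4](c2oc(cc2)COc2ccc3c(oc(cc3)=O)c2)=[O:3])#[CH:1]1>>[Au:5](<-[P](C1CCCCC1)(C1CCCCC1)C1CCCCC1)/[CH:1]=[C:2]1/[O:3][C:4](=[NH+]C1)c1ccc(o1)COc1cc2oc(ccc2cc1)=O`. Both energies and geometries were computed with the neural network potential OrbMol v2. Before we read it, a word on notation: arrows mark atoms through which ligands lend electrons to the metal, and arrows from neighbouring carbons stand together for one side-on hold. At the start Au5 bears tricyclohexylphosphine. At the outset gold sits on C1 and C2 together, and the amide arm hangs from C2 through a methylene carbon and the nitrogen, with O3 on C4. The step is the closure of a five-membered ring by an amide oxygen on a gold-bound alkyne. The new ring runs through C2, O3, C4, the nitrogen and the methylene carbon. In the drawing C2-O3 forms while Au5-C2 breaks. At the finish Au5 sits on C1 alone, C1 keeps its hydrogen, C1-C2 is a double bond outside the new ring, O3-C4 has dropped to a single bond, and the nitrogen carries a double bond to C4 along with its hydrogen. The complex holds one positive charge overall, and the counterion was left out. The drawing leaves questions open. How far along is O3 at the top, and has Au5 already let go of C2 by then? Does Au5 swing onto C1 in step with that? And what does the walk cost? We take the shape first. At the top C2-O3 is 2.03 Å, at the finish 1.49 Å. Au5-C2 comes to 2.71 Å at the top, against 2.32 Å at the outset and 2.94 Å at the finish. Au5-C1 comes to 2.12 Å at the top, against 2.26 Å at the outset and 2.07 Å at the finish. The angle Au5-C1-C2 moves from 77° through 104° at the top to 119°. OrbMol v2 was built to copy ωB97M-V/def2-TZVPD. The alkyne and the carbonyl come next. C1-C2 moves from 1.22 Å through 1.25 Å at the top to 1.31 Å. At the top O3-C4 stands at 1.24 Å; it is 1.21 Å at the outset and 1.29 Å at the finish. Now we turn to the energies. Energies are gas-phase electronic energy, counted from the starting form, if nothing else is said; a small network taught on like steps at ωB97M-V/def2-TZVPD adjusted the electronic energies and left the geometries unchanged. We pay a climb of 7.9 kcal/mol in electronic energy to the saddle point, and we book 8.3 kcal/mol as the free energy of activation at 298 K and one atmosphere (Grimme's treatment of low modes) for the same passage. The path was traced from a single starting conformer. The step ends 1.2 kcal/mol below its start in electronic energy. In free energy at 298 K the end lies at 0.9 kcal/mol against the start. Thermal terms were taken from the potential without the correction. Reopening the ring costs a barrier of 9.1 kcal/mol in electronic energy for the way back. Only this step of the cycle was calculated.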